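In `COC[C@@H:1]([CH:9]=[CH2:3])[N+:4](C)(C)[O-:5]>>COC/[CH:1]=[CH:9]\[CH2:3][O:5][N:4](C)C` one bond has to be made, C3-O5, and one has to be broken, C1-N4. The step drawn here, read from left to right, is a [2,3]-Meisenheimer rearrangement of an allylic amine oxide. The left side is `[CH2:3]=[CH:9][C@H:1](COC)[N+:4](C)(C)[O-:5]`, neutral overall, with a positive formal charge on N4 and a negative formal charge on O5. The right side is `COC/[CH:1]=[CH:9]\[CH2:3][O:5][N:4](C)C`, a hydroxylamine ether with no formal charges. In the reactant as drawn, C1 is a stereocentre: it carries a hydrogen, a methoxymethyl group, N4 and the vinyl group, which is attached through C9. C3 is the methylene end of that vinyl group. Besides O5 and C1, N4 carries two methyl groups. The new bond C3-O5 joins the oxygen to the methylene end. With C1-N4 gone, the nitrogen has no bond to the carbon chain, and the chain hangs on O5 alone. In the same step C3-C9 drops to a single bond and C9-C1 rises to a double bond. C1 is no longer a stereocentre in the product: it is an alkene carbon bearing one hydrogen and the methoxymethyl group. The new double bond is drawn cis, with the methoxymethyl group on C1 and C3 on C9 on the same side. C3 is now a methylene carbon between C9 and O5. Both reaction energies are differences between the reactant and the product, each at its lowest located minimum, product side less reactant side; the level is B3LYP-D3(BJ)/def2-SVP in the gas phase, for geometries and harmonic frequencies too; throughout this class one molecule becomes another; free energies are for ideal gases at 298.15 K, each species at 1 atm; the entropy term of a correction is minus that temperature times the change of entropy, so a loss of entropy gives it a plus sign. The correction of this step is -1.2 kcal/mol: its reaction energy is -13.0 kcal/mol in electronic energy and -14.2 kcal/mol in free energy. The number of molecules stays the same, so translation and nearly all rotation carry over: the entropy term alone comes to -1.2 kcal/mol. Over all 17,607 computed steps in which one molecule becomes another, whatever their class, none larger than 26 non-hydrogen atoms, the middle one of the corrections is +0.1 kcal/mol; four in five stay between -1.6 kcal/mol and +3.1 kcal/mol; so the rule by the count of molecules reads, for a step of no known class: its electronic reaction energy unchanged, with 3.0 kcal/mol as the margin. The 91 steps counted for this class have their median correction at -1.8 kcal/mol, and four in five of the corrections lie between -2.5 kcal/mol and -1.0 kcal/mol; this step's own correction lies inside that range. The class's own rule puts the reaction energy in free energy of a further step of the class at its electronic reaction energy less 1.8 kcal/mol, margin 0.8 kcal/mol, that range's farthest reach from its median, which covers at least four in five of the counted steps; such a margin covers the correction alone and says nothing of how accurate either reaction energy is. On this step the rule by the count of molecules adds nothing: -13.0 kcal/mol against -14.2 kcal/mol computed, 1.2 kcal/mol apart, inside the count's margin of 3.0 kcal/mol. Worked with the class's median, -13.0 kcal/mol less 1.8 kcal/mol comes to -14.8 kcal/mol, which lies 0.6 kcal/mol from the computed -14.2 kcal/mol, inside the class's margin of 0.8 kcal/mol; the nearer estimate is the class's.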